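In `COC(=O)C[C:9]#[N+:3][S-:2]` the chain ends in a bare sulfur atom, S2, bound to N3, and N3 is triply bonded to C9 as drawn. S2 carries the formal negative charge and N3 the formal positive charge. C9 bears a methylene group that leads to a methyl ester, whereas S2 bears no substituent. The alkyne `C[C:5]#[C:8]C(F)(F)F` has two distinct ends: C5 bears a methyl group and C8 bears a trifluoromethyl group. C9 and S2 are the atoms that bond to the alkyne carbons, and two pairings are open. On path 1, C9-C5 and S2-C8 form, as in `COC(=O)C[C:9]#[N+:3][S-:2].C[C:5]#[C:8]C(F)(F)F>>COC(=O)C[c:9]1[n:3][s:2][c:8](C(F)(F)F)[c:5]1C`. Its product, `COC(=O)C[c:9]1[n:3][s:2][c:8](C(F)(F)F)[c:5]1C`, has the trifluoromethyl group on the ring carbon bound to sulfur and the methyl group on the ring carbon beside the one with the ester arm. On path 2, C9-C8 and S2-C5 form, as in `COC(=O)C[C:9]#[N+:3][S-:2].C[C:5]#[C:8]C(F)(F)F>>COC(=O)C[c:9]1[n:3][s:2][c:5](C)[c:8]1C(F)(F)F`. Its product, `COC(=O)Cc1nsc(C)c1C(F)(F)F`, has these two groups exchanged. Either product holds a five-membered ring of three carbons, one nitrogen and one sulfur.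

The forecaster reasoned that the trifluoromethyl group would withdraw electron density from C8 and make it the electrophilic carbon, which is probably mistaken, as this group usually makes the far carbon, here C5, the electrophilic one. The methyl group was thought to donate weakly into C5 and leave it comparatively electron-rich, probably also a mistake, as C8 should be the more electron-rich end. The forecaster argued that the largest occupied-orbital coefficient of the dipole would sit on S2 and, probably wrongly, that the largest unoccupied-orbital coefficient of the alkyne would sit on C8, when C5 is the likelier site. From these premises the forecaster judged that the matched pairing would be S2 with C8 and C9 with C5. The forecaster thought that the trifluoromethyl group would press against the methylene-ester arm if it came to C9 on path 2. From the same orbital premises the forecaster reasoned that bonding S2 to C5 would weaken the main orbital interaction. The forecaster expected that path 1 would have the lower barrier, and that the moderate polarization of the alkyne would keep the gap between the paths limited.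

Barriers are counted from the separated molecules; unless something else is named they are given in electronic energy, in the gas phase, at ωB97M-V/def2-TZVP//B3LYP-D3(BJ)/def2-SVP. The blind forecast that path 1 would have the lower barrier does not hold: the barrier in electronic energy above the separated molecules at ωB97M-V/def2-TZVP//B3LYP-D3(BJ)/def2-SVP in the gas phase on path 2, 7.7 kcal/mol, is lower than that on path 1, 10.6 kcal/mol. On the size of the gap, the blind forecast of 2.5 kcal/mol for the gap by which path 1 would lie below the other, both barriers taken in electronic energy above the separated molecules at ωB97M-V/def2-TZVP//B3LYP-D3(BJ)/def2-SVP in the gas phase, came out 5.4 kcal/mol too large. Path 2 is favoured over path 1, of the paths computed, and the barrier in electronic energy above the separated molecules at ωB97M-V/def2-TZVP//B3LYP-D3(BJ)/def2-SVP in the gas phase of path 1 lies 2.9 kcal/mol above that of path 2.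

Next come the transition states that carry these barriers. The optimised structure on path 1 has C9-C5 at 2.41 Å and S2-C8 at 2.69 Å at the transition state of path 1. The corresponding structure on path 2 has C9-C8 at 2.37 Å and S2-C5 at 2.72 Å at the transition state of path 2. Bond orders are Wiberg bond orders in the IAO basis, at B3LYP-D3(BJ)/def2-SVP. On path 1, S2-C8 and C9-C5 are about equally far along at the transition state of path 1. On path 2, S2-C5 and C9-C8 are about equally far along at the transition state of path 2. The transition state is early in both paths. Set side by side, the two paths are about the same in the mean share of their change in bond order that the two forming bonds have made and the synchronicity, all at the transition state.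

The two isomeric products can be compared as well. Between them, the reaction energy in electronic energy between the separate, relaxed molecules of the two sides at ωB97M-V/def2-TZVP//B3LYP-D3(BJ)/def2-SVP in the gas phase on path 2, -91.7 kcal/mol, is lower than that on path 1, -89.8 kcal/mol. One further comparison uses the energies of the geometry optimisation itself, and there the barrier in electronic energy above the separated molecules at B3LYP-D3(BJ)/def2-SVP in the gas phase on path 2, 3.2 kcal/mol, is lower than that on path 1, 6.0 kcal/mol.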